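Shown `CC(C)C[C:6]1=[C:3](C(F)(F)F)[N:2](C)[C:1](=[O:7])[C:8]1=O>>CC(C)C[C:6](/[C:3](C(F)(F)F)=[N:2]/C)=[C:8]=O.[C-:1]#[O+:7]`, the forecaster pictured the ring carbonyl carbon C1 parting from both of its ring neighbours in one uneven step. As drawn, from left to right, this step is a loss of carbon monoxide from a pyrrole-2,3-dione to an imidoylketene. The reactant `CC(C)C[C:6]1=[C:3](C(F)(F)F)[N:2](C)[C:1](=[O:7])[C:8]1=O` is built on a five-membered ring. Its ring atoms are N2, C1, C8, C6 and C3. C1 bears O7, C8 bears the second carbonyl oxygen, N2 bears a methyl group, C3 bears the trifluoromethyl group and C6 bears the isobutyl group. As drawn, N2-C1 and C1-C8 break, and C1 departs with O7 as `[C-]#[O+]`. What stays behind is `C/[N:2]=[C:3](/[C:6](=[C:8]=O)CC(C)C)C(F)(F)F`, in which N2-C3 rises to a double bond, C8-C6 rises to a double bond and C6-C3 drops to a single bond.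

The forecaster reasoned that the two breaking bonds would differ. It judged C1-C8 to be a weak link between two carbonyl carbons. Cleavage of that bond should be helped by the adjacent double bond at C6, which would feed electron density into the forming ketene. N2-C1 was thought to have amide character. The forecaster argued that delocalisation of the nitrogen lone pair would shorten and strengthen this bond, so that it should resist stretching until late. The forecaster expected C1-C8 to be stretched further than N2-C1 at the transition state. For the barrier, the forecaster reasoned that loss of a stable small molecule from a dione should help. It argued that breaking two bonds should still take energy, and that ring conjugation would stabilise the reactant. The forecaster inferred a figure for the barrier from these points. The forecaster concluded that the transition state would be late, past the midpoint of the path. It judged that the ring would be largely opened by then.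

The calculation takes up these questions one at a time, beginning with the energy. Unless something else is named, an energy here is an electronic energy at ωB97M-V/def2-TZVP on geometries from B3LYP-D3(BJ)/def2-SVP in the gas phase, and a barrier is counted from the minimum at the reactant end of the path. The climb comes out as a barrier in electronic energy above the minimum at the reactant end of the path at ωB97M-V/def2-TZVP//B3LYP-D3(BJ)/def2-SVP in the gas phase that comes to 49.0 kcal/mol. The blind forecast of 36.0 kcal/mol for the barrier in electronic energy above the minimum at the reactant end of the path at ωB97M-V/def2-TZVP//B3LYP-D3(BJ)/def2-SVP in the gas phase lies 13.0 kcal/mol under the calculated value. For the step as a whole, the calculation gives a 32.8 kcal/mol reaction energy in electronic energy between the minima at the two ends of the path at ωB97M-V/def2-TZVP//B3LYP-D3(BJ)/def2-SVP in the gas phase. The path has a single stage. The saddle point has a single imaginary frequency of 213i cm-1. Of the stretching of the two breaking bonds in the imaginary mode, N2-C1 makes up 39%, and of the stretching of the two breaking bonds in the imaginary mode, C1-C8 makes up 61%.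

Next come the geometries of the two breaking bonds. The reactant ring has N2-C1 at 1.39 Å at the reactant end of the path. The optimised saddle structure has N2-C1 at 2.13 Å at the transition state. The forecast of 1.70 Å for N2-C1 is 0.43 Å shorter than the calculated value. The neighbouring ring bond starts with C1-C8 at 1.56 Å at the reactant end of the path. From there the bond opens to C1-C8 at 2.28 Å at the transition state. The forecast of 2.05 Å for C1-C8 is 0.23 Å shorter than the calculated value.

The electronic side of the same structure comes next. Bond orders are Wiberg bond orders in the IAO basis and charges are IAO charges, at B3LYP-D3(BJ)/def2-SVP. The two breaking bonds retain an N2-C1 bond order of 0.29 at the transition state and a C1-C8 bond order of 0.23. The atoms of the open chain show an N2-C3 bond order of 1.71, a C8-C6 bond order of 1.48 and a C6-C3 bond order of 1.15. The departing carbon and oxygen share a C1-O7 bond order of 2.34. The departing carbon shows 0.37 e on C1 at the reactant end of the path against 0.18 e on C1 at the transition state. Its ring neighbour C8 shows 0.31 e on C8 at the reactant end of the path against 0.44 e on C8 at the transition state. The nitrogen shows -0.16 e on N2 at the reactant end of the path against -0.22 e on N2 at the transition state.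

There remains the position of the transition state along the path. N2-C1 has made 76% of its change in bond order, and C1-C8 has made 74% of its change in bond order. The two breaking bonds have made 75% of their change in bond order on average. The blind forecast that the transition state would be late holds: the transition state is late.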